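Look at `COC(=O)c1ccc([C:4]#[N+:7][CH-:6][C:3](C)=[CH2:8])cc1>>COC(=O)c1ccc([C:4]2=[N:7][CH:6]=[C:3](C)[CH2:8]2)cc1` and ask which bonds have to be made and broken: C4-C8 has to be made, and no bond has to be broken outright. The step drawn here, read from left to right, is a 1,5-electrocyclisation of a C-vinyl nitrile ylide.

What do you have on the left? Start at C4, a carbon that carries a benzene ring, and that ring bears a methyl ester group at the position opposite C4. C4 is joined to N7 by a triple bond, and N7 bears the formal positive charge. N7 is bonded to C6, a carbon with one hydrogen and the formal negative charge. From C6 you step to C3, which carries a methyl group and is doubly bonded to C8, a methylene end. Now count the chain C4, N7, C6, C3, C8: you have five atoms, with C4 and C8 at its two ends.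

What is new on the right? C4-C8 forms and closes a five-membered ring of four carbons and one nitrogen. C4-N7 is drawn there as a double bond, C6-C3 rises to a double bond, and C3-C8 drops to a single bond. C8 is now a ring methylene, C4 keeps its benzene ring as the ring carbon doubly bonded to N7, and neither N7 nor C6 bears a formal charge.

Electronic energies in the gas phase, barriers from the reactant at its lowest located minimum; both levels on geometries from B3LYP-D3(BJ)/def2-SVP. From M06-2X/def2-TZVP to ωB97M-V/def2-TZVP this step's barrier goes from 13.4 kcal/mol to 10.4 kcal/mol: by -3.0 kcal/mol. That move has a median of -2.8 kcal/mol in its class (73 steps computed alike) and runs from -3.2 kcal/mol to -2.6 kcal/mol in eight of ten: this step lies inside that span. What carries over to a next step computed alike is the barrier at M06-2X/def2-TZVP plus the class's median, with an allowance of 0.4 kcal/mol, as an estimate of the barrier at ωB97M-V/def2-TZVP: eight of ten or more of the counted steps lay inside. If nothing is added, this step's barrier at M06-2X/def2-TZVP is 3.0 kcal/mol off the one at ωB97M-V/def2-TZVP; the class's median added gives a sum of 10.6 kcal/mol, 0.2 kcal/mol away: within the allowance. This step is itself among the 73 steps counted.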